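The reaction as drawn is `c1c(-c2onc(C)n2)c(N(C[CH:7]=[CH2:2])C(=O)OCC2CCN(CC2)CCNS(=O)(=O)C)[c:3]c(F)c1>>C(NS(=O)(C)=O)CN1CCC(CC1)COC(N1C[CH:7][CH2:2][c:3]2c(F)ccc(c21)-c1onc(n1)C)=O`. In the reactant, C3 is the aryl carbon that carries the unpaired electron. One ring neighbour of C3 bears the fluorine, and the other bears a nitrogen atom. That nitrogen holds an allyl group, in which C7 is the inner alkene carbon and C2 the terminal methylene carbon. It also holds a carbamate, whose alcohol part contains a piperidine ring with a sulfonamide side chain. The ring carbon on the far side of the nitrogen-bearing carbon carries a methyl-substituted oxadiazole. The change drawn is an attack of an aryl radical on an allyl group that makes a six-membered ring. As drawn, C2-C3 forms and no bond breaks. C2-C7 drops to a single bond, and C7 carries the unpaired electron in the product. Two questions open the geometry of the saddle point: how far apart are C2 and C3 there, and how does the alkene bond compare with its length on either side? The transition state shows C2-C3 of length 2.37 Å in the transition structure, beside C2-C7 of length 1.34 Å at the saddle. For comparison, the alkene bond appears with a C2-C7 distance of 1.33 Å at the reactant end. The two bonds at C2 show C2-C7 measuring 1.49 Å in the path's last minimum and a C2-C3 distance of 1.51 Å at the path's product end. The remaining questions concern energy. For both of them, the scale is gas-phase electronic energy, from the reactant-side minimum. Energies and structures were taken from a neural network potential, OrbMol v2. How high is the barrier to this closure? The calculation yields a barrier of 1.9 kcal/mol. And where does the product lie in energy? This step has a reaction energy that comes to -41.1 kcal/mol from start to end of the path. The path was traced from a single initial conformer. The potential imitates ωB97M-V with def2-TZVPD.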